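Which number do I quote as the barrier of this step?

Start with the drawing: `FC(F)[CH2:7][OH:1].C[C:2](CCC#N)=[O:8]>>FC(F)[CH:7]=[O:1].C[C@H:2](CCC#N)[OH:8]`. On the left, C7 carries the hydroxyl oxygen O1, the hydrogen H7 and a difluoromethyl group, and O1 carries H1. In the ketone, C2 carries a methyl group, a two-carbon chain ending in a cyano group, and the carbonyl oxygen O8.

The step drawn here, read from left to right, is an uncatalysed transfer of two hydrogens from an alcohol to a carbonyl group.

H7-C2 and H1-O8 form; H7-C7 and O1-H1 break. C7-O1 rises to a double bond and C2-O8 drops to a single bond. How high is the saddle point of this change? Does that height depend on the kind of energy quoted? And what happens to it with another method, or with a solvent model?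

Take one convention to begin with: the level is ωB97M-V/def2-TZVP//B3LYP-D3(BJ)/def2-SVP in the gas phase, the energies are given in electronic energy and a barrier is counted from the separated molecules, unless something else is named. On that footing the calculation finds a barrier that comes to 34.3 kcal/mol in electronic energy above the separated molecules at ωB97M-V/def2-TZVP//B3LYP-D3(BJ)/def2-SVP in the gas phase.

Now keep the structures and change the kind of energy. Zero-point energy comes in next, and the step shows a barrier that comes to 31.7 kcal/mol in electronic energy with zero-point energy above the separated molecules at ωB97M-V/def2-TZVP//B3LYP-D3(BJ)/def2-SVP in the gas phase.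

The enthalpy of activation is the heat content of the saddle point minus that of the starting molecules, taken at constant pressure with vibrational and thermal energy included. This saddle point has a barrier that comes to 30.7 kcal/mol in enthalpy above the separated molecules at ωB97M-V/def2-TZVP//B3LYP-D3(BJ)/def2-SVP in the gas phase.

Free energy brings a barrier that comes to 45.8 kcal/mol in free energy (harmonic, 1 atm) above the separated molecules at ωB97M-V/def2-TZVP//B3LYP-D3(BJ)/def2-SVP in the gas phase. Treating the low modes after Grimme gives a barrier that comes to 46.0 kcal/mol in free energy (low modes after Grimme, 1 atm) above the separated molecules at ωB97M-V/def2-TZVP//B3LYP-D3(BJ)/def2-SVP in the gas phase. With the other standard state, the harmonic treatment arrives at a barrier that comes to 43.9 kcal/mol in free energy (harmonic, 1 M) above the separated molecules at ωB97M-V/def2-TZVP//B3LYP-D3(BJ)/def2-SVP in the gas phase. The treatment of low modes on that same standard state arrives at a barrier that comes to 44.1 kcal/mol in free energy (low modes after Grimme, 1 M) above the separated molecules at ωB97M-V/def2-TZVP//B3LYP-D3(BJ)/def2-SVP in the gas phase.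

Next, return to bare electronic energy, keep the geometries and vary the method. The barrier in electronic energy above the separated molecules in the gas phase, always with the saddle point and the minima on both sides as optimised at B3LYP-D3(BJ)/def2-SVP, comes to 23.5 kcal/mol at B3LYP-D3(BJ)/def2-SVP, 30.7 kcal/mol at B3LYP-D3(BJ)/def2-TZVP, 22.2 kcal/mol at PBE0-D3(BJ)/def2-SVP, 33.3 kcal/mol at ωB97X-D/6-311+G(d,p) and 34.3 kcal/mol at ωB97M-V/def2-TZVP.

Each method can also be set against the one that supplied the geometries. In one comparison, in electronic energy in the gas phase, the change from B3LYP-D3(BJ)/def2-SVP to B3LYP-D3(BJ)/def2-TZVP//B3LYP-D3(BJ)/def2-SVP raises the barrier, counted from the separated molecules, by 7.2 kcal/mol. In another, in electronic energy in the gas phase, the change from B3LYP-D3(BJ)/def2-SVP to PBE0-D3(BJ)/def2-SVP//B3LYP-D3(BJ)/def2-SVP lowers the barrier, counted from the separated molecules, by 1.3 kcal/mol. In a further comparison, in electronic energy in the gas phase, the change from B3LYP-D3(BJ)/def2-SVP to ωB97X-D/6-311+G(d,p)//B3LYP-D3(BJ)/def2-SVP raises the barrier, counted from the separated molecules, by 9.8 kcal/mol.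

The medium comes last, with two continuum models for each of two solvents. Going from the gas phase to a conductor-like polarizable continuum model of acetonitrile at B3LYP-D3(BJ)/def2-SVP, in electronic energy, raises the barrier, counted from the separated molecules, by 3.7 kcal/mol. Likewise for the other model of that solvent, going from the gas phase to the SMD (solvation model based on density) continuum model of acetonitrile at B3LYP-D3(BJ)/def2-SVP, in electronic energy, raises the barrier, counted from the separated molecules, by 3.0 kcal/mol. For the second solvent, going from the gas phase to a conductor-like polarizable continuum model of toluene at B3LYP-D3(BJ)/def2-SVP, in electronic energy, raises the barrier, counted from the separated molecules, by 2.2 kcal/mol. Likewise for its other model, going from the gas phase to the SMD (solvation model based on density) continuum model of toluene at B3LYP-D3(BJ)/def2-SVP, in electronic energy, raises the barrier, counted from the separated molecules, by 2.0 kcal/mol.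

Where does the step lead?

The path shows a 14.7 kcal/mol reaction energy in electronic energy between the minima at the two ends of the path at B3LYP-D3(BJ)/def2-SVP in the gas phase.

It also has a 13.5 kcal/mol reaction energy in electronic energy between the minima at the two ends of the path at ωB97M-V/def2-TZVP//B3LYP-D3(BJ)/def2-SVP in the gas phase.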